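Let us start with what is drawn on the board. The reactant is `C[c:9]1[cH:4][cH:7][cH:6][c:13]([O:3][CH2:10][CH:1]=[CH2:8])[cH:2]1`: a six-membered carbon ring with an allyloxy group on C13 and a methyl group on C9. C2 sits between C13 and C9. C6 is the other neighbour of C13, on the side of the ring that carries only hydrogens, and C7 and C4 lead from it round to C9. The allyl chain runs from O3 through C10 and C1 to the terminal carbon C8.

All four paths share one event. O3-C10 breaks, and C8 is joined to a ring carbon next to C13. On path 1 and path 2 the new bond is C6-C8, and the product is `[CH2:10]=[CH:1][CH2:8][C@@H:6]1[CH:7]=[CH:4][C:9](C)=[CH:2][C:13]1=[O:3]`. On path 3 and path 4 the new bond is C2-C8, and the product is `[CH2:10]=[CH:1][CH2:8][C@@H:2]1[C:13](=[O:3])[CH:6]=[CH:7][CH:4]=[C:9]1C`, with the allyl group next to the methyl-bearing carbon. In both products C13-O3 rises to a double bond and C10-C1 rises to a double bond, while C1-C8 drops to a single bond. The second difference is the shape of the transition state: chair on path 1 and path 3, boat on path 2 and path 4. So we have a fork in two senses, two ring positions and two shapes.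

What would one say from the structures alone? The forecaster reasoned that the methyl group would act about equally on C2 and C6 in electronic terms. It reasoned that bonding at C2 would bring the allyl fragment next to the methyl group, so the C2 paths should lie somewhat above their C6 counterparts. The forecaster judged that the choice of chair or boat would be the larger effect, with the boat expected to force eclipsing along the ring edge. The forecaster expected that the chair at C6 would come lowest, then the chair at C2, then the boat at C6, then the boat at C2.

Before any energy goes on the board, the convention: what follows is electronic energy at ωB97M-V/def2-TZVP on geometries from B3LYP-D3(BJ)/def2-SVP in the gas phase wherever nothing else is named, with each barrier counted from the reactant at its lowest located minimum. On the ranking, the blind forecast that the barriers would rise in the order path 1, path 3, path 2 and path 4 holds as far as the calculation tells them apart: in rising order of the barrier in electronic energy above the reactant at its lowest located minimum at ωB97M-V/def2-TZVP//B3LYP-D3(BJ)/def2-SVP in the gas phase: path 3, 39.4 kcal/mol, and path 1, 39.9 kcal/mol, about the same; path 4, 44.2 kcal/mol, and path 2, 44.7 kcal/mol, about the same.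

Now we take the two chairs side by side. For this pair, the barrier in electronic energy above the reactant at its lowest located minimum at ωB97M-V/def2-TZVP//B3LYP-D3(BJ)/def2-SVP in the gas phase of path 1 and that of path 3 lie 0.5 kcal/mol apart, which counts as about the same. In the verdict on them, path 3 and path 1 lie too close to name a winner. For chair against boat at the same ring carbon C2, the barrier in electronic energy above the reactant at its lowest located minimum at ωB97M-V/def2-TZVP//B3LYP-D3(BJ)/def2-SVP in the gas phase of path 3 lies 4.8 kcal/mol below that of path 4. Across the whole set the calculation gives a range of 5.3 kcal/mol between the lowest and the highest value of the barrier in electronic energy above the reactant at its lowest located minimum at ωB97M-V/def2-TZVP//B3LYP-D3(BJ)/def2-SVP in the gas phase in the series.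

The reaction energies come next, and here we find, in rising order of the reaction energy in electronic energy between the separate, relaxed molecules of the two sides at ωB97M-V/def2-TZVP//B3LYP-D3(BJ)/def2-SVP in the gas phase: path 1, 7.3 kcal/mol, and path 2, 7.3 kcal/mol, and path 3, 7.7 kcal/mol, and path 4, 7.7 kcal/mol, about the same.

What sets the saddle points apart? We look at the geometry, path by path. The chair at C6 shows lengths of 2.21 Å for C6-C8 and 2.11 Å for O3-C10 at the transition state of path 1. The chair at C2 has lengths of 2.20 Å for C2-C8 and 2.10 Å for O3-C10 at the transition state of path 3. The boat at C6 comes with lengths of 2.28 Å for C6-C8 and 2.18 Å for O3-C10 at the transition state of path 2, and the boat at C2 with lengths of 2.27 Å for C2-C8 and 2.17 Å for O3-C10 at the transition state of path 4.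

How far have the bonds come? A word on the measure: the bond orders are of Wiberg's kind, in the IAO basis, at B3LYP-D3(BJ)/def2-SVP. On position, the transition state is central in all four paths. Within the pair of bonds, at the transition state of path 1, C6-C8 is less advanced than O3-C10, and O3-C10 is further along than C2-C8 at the transition state of path 3. The evenness of the bond changes can be lined up as well, in rising order of the synchronicity at the transition state: path 2, 0.65, and path 4, 0.67, about the same; path 1, 0.73, and path 3, 0.74, about the same.

We end with the breaking bond. Does the O3-C10 distance at the transition state go along with the barrier?

Among the four paths, in every pair that differs in both, the lower barrier in electronic energy above the reactant at its lowest located minimum at ωB97M-V/def2-TZVP//B3LYP-D3(BJ)/def2-SVP in the gas phase goes with the shorter O3-C10 distance at the transition state.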